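A forecaster could see the drawn structures, the bonds that change, the level and the medium, and it could see no number from the calculation. The reaction as drawn is `c1(O)ccc(C(O)=O)cc1C/C=C(\C)C[CH2:9][C@H:7]([O:8][C:2](=[O:5])C)[C@]1(O[C@H](CC1)C(C)(O)C)C>>C[C:2](=[O:8])[OH:5].c1c(C(O)=O)ccc(O)c1C/C=C(/C/[CH:9]=[CH:7]/[C@]1(O[C@@H](C(C)(C)O)CC1)C)C`. In kind, the step is a loss of acetic acid from an acetate. On the left, C7 carries the oxygen O8 of the acetate, C2 is the acetate carbon, and O5 is its carbonyl oxygen. C9 sits next to C7 and bears H9. C7 is also bonded to a ring carbon that bears a methyl group and the ring oxygen. That ring has five members. On the right stand acetic acid and the alkene with a trans double bond between C7 and C9. O5-H9 forms, O8-C7 and C9-H9 break, C7-C9 and C2-O8 become double bonds, and C2-O5 becomes a single bond.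

The forecaster pictured O5 taking H9 from C9 as O8-C7 broke in one transition state. It reasoned that no charged intermediate would be available in the gas phase. The barrier would then have to pay for the carbon-oxygen cleavage with only partial compensation from the forming O5-H9 bond and the alkene. The forecaster expected O8-C7 to stretch ahead of the hydrogen transfer. That should leave some cationic character on C7 and negative charge on the acetate unit. The forecaster reasoned that C7 would gain some help from being secondary. The ether oxygen on the next carbon was expected to withdraw electron density and slightly destabilise that positive charge. The hydrogen on C9 was thought to be an ordinary unactivated one. The distant alkene and the aryl group should offer no real help. The forecaster reasoned from simple secondary acetates and expected a purely electronic barrier to lie somewhat above their vibrationally corrected values. It expected O8-C7 to be stretched at the transition state and H9 to sit somewhat past the centre of its transfer.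

Now the calculation. OrbMol v2 (a neural network potential) yielded both energies and geometries. The potential aims to copy ωB97M-V with def2-TZVPD. Electronic energies were corrected by a small network taught on like steps at the potential's target DFT level. Barriers start from the minimum at the start of the path, in gas-phase electronic energy. Wiberg bond orders were taken from GFN2-xTB. For the two sides of the step, the calculation returns a reaction energy of 4.4 kcal/mol between the minima at either end, with the products together as one complex. The step itself has a barrier of 48.4 kcal/mol. The blind forecast of 49.0 kcal/mol for the barrier turned out 0.6 kcal/mol too high. The path was followed from one initial conformer.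

Next, the bonds around the moving hydrogen. The two bonds to H9 carry a bond order of 0.47 for C9-H9 in the transition structure and a bond order of 0.32 for O5-H9. The acetate unit has a bond order of 1.44 for C2-O5 and a bond order of 1.44 for C2-O8, and the carbons of the new double bond have a bond order of 1.41 for C7-C9. The carbon-oxygen bond that breaks carries a bond order of 0.25 for O8-C7.

Then the lengths. The reactant side shows an O8-C7 separation of 1.45 Å at the path's start, and next comes O8-C7 measuring 2.11 Å in the transition structure. The forecast of 2.10 Å for O8-C7 proved 0.01 Å too short. For the carbon-hydrogen bond, the optimised reactant has C9-H9 at 1.09 Å at the path's start, and next comes C9-H9 measuring 1.28 Å in the transition state. The acid on the product side has O5-H9 of length 0.99 Å at the path's product end, set beside O5-H9 of length 1.37 Å at the saddle. The forecast of 1.25 Å for O5-H9 turned out 0.12 Å too short. By both the bond orders and the lengths, H9 is less far along in its transfer than the forecaster expected. The electronic energies include no zero-point energy, while a hydrogen moves in this step. The drawing leaves out a hydrogen bond from the former H9 to a bridging oxygen, present at the end. A hydrogen bond that is not drawn joins a hydroxyl hydrogen to O8 in the transition state and at the end. The drawing leaves out a hydrogen bond from a hydroxyl hydrogen to O5, present at the start.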